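In `COc1ccc([N:9]=[N+:2]=[N-:3])cc1.C/[CH:6]=[CH:1]/C=O>>COc1ccc([N:9]2[N:2]=[N:3][C@@H:6](C)[C@@H:1]2C=O)cc1` the bonds to be made are N9-C1 and N3-C6, and the double bonds N9-N2 and C1-C6 each drop to a single bond. The step drawn here, read from left to right, is a 1,3-dipolar cycloaddition of an azide to an alkene.

The azide is an aryl azide. Its benzene ring carries a methoxy group, and opposite that group on the ring stands the chain of three nitrogens: N9 is joined to the ring, N2 in the middle has a formal positive charge, and N3 at the free end has a formal negative charge. The other molecule is crotonaldehyde, drawn with a trans double bond between C1 and C6. C6 carries a methyl group and one hydrogen. C1 carries a formyl group and one hydrogen. The two new bonds pair the ends of the two molecules in one particular way: N9, which bears the aryl group, goes to C1, the carbon with the formyl group, and N3, which bears no substituent, goes to C6, the carbon with the methyl group. N2-N3 is drawn as a double bond on both sides of the arrow.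

New in the product is a five-membered ring of N9, N2, N3, C6 and C1, and both formal charges are gone. N9 now has three single bonds, one of them to the aryl group. C1 and C6 are now stereocentres, each drawn with a defined configuration.

Gas phase, electronic energies, barriers from the separated molecules; the geometries come from B3LYP-D3(BJ)/def2-SVP. Between M06-2X/def2-TZVP and ωB97M-V/def2-TZVP this step's barrier moves by -2.6 kcal/mol: from 21.7 kcal/mol to 19.1 kcal/mol. That move has a median of -2.4 kcal/mol in its class (443 steps computed alike) and runs from -2.7 kcal/mol to -1.9 kcal/mol in eight of ten: this step lies inside that span. For a next step of this class computed alike: add the class's median to the barrier at M06-2X/def2-TZVP and allow for 0.5 kcal/mol: so near the sum came to the barrier at ωB97M-V/def2-TZVP in eight of ten or more of these steps. Tried on this step: 19.3 kcal/mol expected, 19.1 kcal/mol found at ωB97M-V/def2-TZVP: off by 0.2 kcal/mol, inside the allowance.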